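`CC(C)(C)[CH:2]=[N+:3]=[N-:1].COC(=O)[C:6]#[C:8]C(F)(F)F`

Two bonds have to be made here: C2-C8 forms and N1-C6 forms. Nothing is broken outright. The two starting materials are `CC(C)(C)[CH:2]=[N+:3]=[N-:1]` and `COC(=O)[C:6]#[C:8]C(F)(F)F`, and what comes out is `COC(=O)[C:6]1=[C:8](C(F)(F)F)[C@@H:2](C(C)(C)C)[N:3]=[N:1]1`.

Reading the drawings is simple enough. C2 is the carbon that carries the tert-butyl group and one hydrogen, and it is tied through N3 to the terminal nitrogen N1. On the other molecule, C6 is the alkyne carbon next to the methyl ester, and C8 is the alkyne carbon that bears the trifluoromethyl group. Joining C2 to C8 and N1 to C6 closes a ring made of C2, N3, N1, C6 and C8. In the drawn product the C2-N3 bond drops to a single bond, and the triple bond C8-C6 drops to a double bond inside that ring. C2 ends up as a stereocentre with four different neighbours.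

That leaves the questions a drawing cannot settle. How high is the climb? Where on the way does the top of it lie? And do the two new bonds close as a pair, or does one of them run on its own schedule?

Two conventions are needed to follow the path. For the energies, what follows is electronic energy at B3LYP-D3(BJ)/def2-SVP in the gas phase wherever nothing else is named, with each barrier counted from the complex of the two partners. For the bonding, bond orders are Wiberg bond orders in the IAO basis.

Start at the reactant end and look at the two gaps that have to close, from C2 across to C8 and from N1 across to C6. In the calculation, at 3% of the stretch of the path in which the bonds change the electronic energy at B3LYP-D3(BJ)/def2-SVP in the gas phase is 4.8 kcal/mol above the complex of the two partners, with C2-C8 at 2.70 Å (bond order 0.08), N1-C6 at 2.75 Å (0.05).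

The next thing to ask about is the height of the top. The computed path passes over a barrier of 8.8 kcal/mol in electronic energy above the complex of the two partners at B3LYP-D3(BJ)/def2-SVP in the gas phase. A single-point energy on the same geometries yields a barrier of 9.7 kcal/mol in electronic energy above the complex of the two partners at ωB97M-V/def2-TZVP//B3LYP-D3(BJ)/def2-SVP in the gas phase.

Where does that top stand along the way? According to the computed path, the transition state lies at 38% of the stretch of the path in which the bonds change.

Now the question of sequence, which matters to anyone who wants to picture the ring closing. Here along the path N1-C6 lags behind C2-C8. The midpoints of the two bond changes put positions on this: C2-C8 reaches half of its change at 51% of the stretch of the path in which the bonds change, and N1-C6 reaches half of its change at 68% of that stretch.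

Is there a resting place anywhere between the two closures? As the calculation has it, the path runs in one stage.

What remains is the product end, where the thing to inspect is again the same two contacts, now as ring bonds, along with the energy of the closed ring: at 100% of the stretch of the path in which the bonds change the electronic energy at B3LYP-D3(BJ)/def2-SVP in the gas phase is 34.5 kcal/mol below the complex of the two partners, with C2-C8 at 1.56 Å (bond order 0.98), N1-C6 at 1.51 Å (1.01).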